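Start with what is drawn in `O=[S:8]1(=O)[CH2:2][CH:9]=[CH:5][C@@H:1]1c1ccco1`: a five-membered ring in which S8 carries two oxygens and is bonded to C1 and C2. C2 is an unsubstituted methylene, C1 carries a furan ring, and C1 is also bonded to C5, which shares the ring double bond with C9. Both C1-S8 and C2-S8 break, sulfur dioxide leaves, and the diene `[CH2:2]=[CH:9]/[CH:5]=[CH:1]/c1ccco1` remains. C2-C9 and C5-C1 rise to double bonds, and C9-C5 drops to a single bond.

What should that cost? The forecaster reasoned that the furan ring would conjugate with the forming diene. That group should trim the barrier of the unsubstituted parent. The forecaster reasoned that breaking two carbon-sulfur bonds would cost a great deal. It expected repayment from the sulfur-oxygen double bonds of the free dioxide, the new carbon-carbon pi bond and conjugation with the furan. The step should still be endothermic in electronic energy.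

A question comes ahead of any height: counted how? Here barriers are counted from the reactant at its lowest located minimum; unless something else is named they are given in electronic energy, in the gas phase, at ωB97M-V/def2-TZVP//B3LYP-D3(BJ)/def2-SVP. For the saddle point, the calculation gives a barrier of 26.4 kcal/mol in electronic energy above the reactant at its lowest located minimum at ωB97M-V/def2-TZVP//B3LYP-D3(BJ)/def2-SVP in the gas phase. The blind forecast of 31.0 kcal/mol for the barrier in electronic energy above the reactant at its lowest located minimum at ωB97M-V/def2-TZVP//B3LYP-D3(BJ)/def2-SVP in the gas phase was 4.6 kcal/mol too high. And the balance of the whole step? The calculation arrives at a reaction energy of 10.2 kcal/mol in electronic energy between the separate, relaxed molecules of the two sides at ωB97M-V/def2-TZVP//B3LYP-D3(BJ)/def2-SVP in the gas phase. The blind forecast of 6.0 kcal/mol for the reaction energy in electronic energy between the separate, relaxed molecules of the two sides at ωB97M-V/def2-TZVP//B3LYP-D3(BJ)/def2-SVP in the gas phase was 4.2 kcal/mol too low.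

Is electronic energy the only height worth asking about? Next comes a barrier of 25.0 kcal/mol in electronic energy with zero-point energy above the reactant at its lowest located minimum at ωB97M-V/def2-TZVP//B3LYP-D3(BJ)/def2-SVP in the gas phase. The enthalpy of activation is the heat content of the saddle point minus that of the reactant, with zero-point and thermal energy included. Its value is a barrier of 25.2 kcal/mol in enthalpy above the reactant at its lowest located minimum at ωB97M-V/def2-TZVP//B3LYP-D3(BJ)/def2-SVP in the gas phase. Two further choices enter with free energy: the treatment of low modes and the standard state. The harmonic count brings a barrier of 25.1 kcal/mol in free energy (harmonic, 1 atm) above the reactant at its lowest located minimum at ωB97M-V/def2-TZVP//B3LYP-D3(BJ)/def2-SVP in the gas phase. The Grimme treatment brings a barrier of 24.8 kcal/mol in free energy (low modes after Grimme, 1 atm) above the reactant at its lowest located minimum at ωB97M-V/def2-TZVP//B3LYP-D3(BJ)/def2-SVP in the gas phase. On the other standard state, the two read a barrier of 25.1 kcal/mol in free energy (harmonic, 1 M) above the reactant at its lowest located minimum at ωB97M-V/def2-TZVP//B3LYP-D3(BJ)/def2-SVP in the gas phase and a barrier of 24.8 kcal/mol in free energy (low modes after Grimme, 1 M) above the reactant at its lowest located minimum at ωB97M-V/def2-TZVP//B3LYP-D3(BJ)/def2-SVP in the gas phase.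

One question is left: which minimum serves as the zero? The path has a starting point of its own, and from it the climb comes to a barrier of 26.6 kcal/mol in electronic energy above the minimum at the reactant end of the path at ωB97M-V/def2-TZVP//B3LYP-D3(BJ)/def2-SVP in the gas phase.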